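The step as drawn is `c1ccc([C:5]#[N+:6][S-:9])cc1.Brc1ccc([CH:2]=[CH2:4])cc1>>Brc1ccc([C@H:2]2[S:9][N:6]=[C:5](c3ccccc3)[CH2:4]2)cc1`. On the left, a phenyl group sits on C5, and C5 is joined by a triple bond to N6, which carries S9. The drawing puts a formal positive charge on N6 and a formal negative charge on S9, so the two ends of the C5, N6, S9 chain are C5 and S9. The second molecule is an alkene with a bromophenyl group on C2, the bromine para to the alkene, while C4 is a bare methylene end with no substituent.

Two new bonds are drawn: C5-C4 forms and S9-C2 forms. C4-C2 drops to a single bond, and C5-N6, triple on the left, stands double on the right. The product holds a five-membered ring of C2, S9, N6, C5 and C4, with the phenyl group on C5 and the bromophenyl group on C2, the carbon bonded to S9.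

The step drawn here, read from left to right, is a 1,3-dipolar cycloaddition of a nitrile sulfide to an alkene.

The saddle point of this step and the minima on both sides were optimised at B3LYP-D3(BJ)/def2-SVP in the gas phase, and each other level is a single point on those geometries. How high is the barrier at each level, and how far apart do the numbers lie? What does the reaction energy come to at each?

Unless the sentence names something else, read every energy as electronic energy at B3LYP-D3(BJ)/def2-SVP in the gas phase and every barrier as measured from the separated molecules. The level of the geometries yields a barrier of 2.7 kcal/mol in electronic energy above the separated molecules at B3LYP-D3(BJ)/def2-SVP in the gas phase. The first of the single points yields a barrier of 12.3 kcal/mol in electronic energy above the separated molecules at B3LYP/6-31G(d)//B3LYP-D3(BJ)/def2-SVP in the gas phase. The second brings a barrier of 5.1 kcal/mol in electronic energy above the separated molecules at B3LYP-D3(BJ)/def2-TZVP//B3LYP-D3(BJ)/def2-SVP in the gas phase. The third brings a barrier of 7.9 kcal/mol in electronic energy above the separated molecules at ωB97M-V/def2-TZVP//B3LYP-D3(BJ)/def2-SVP in the gas phase.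

Now the reaction energies, from the two starting molecules to the ring product. The calculation begins with a -42.5 kcal/mol reaction energy in electronic energy between the separate, relaxed molecules of the two sides at B3LYP-D3(BJ)/def2-SVP in the gas phase. Next in the same order stands a -33.4 kcal/mol reaction energy in electronic energy between the separate, relaxed molecules of the two sides at B3LYP/6-31G(d)//B3LYP-D3(BJ)/def2-SVP in the gas phase. Then comes a -39.1 kcal/mol reaction energy in electronic energy between the separate, relaxed molecules of the two sides at B3LYP-D3(BJ)/def2-TZVP//B3LYP-D3(BJ)/def2-SVP in the gas phase. The series closes with a -50.7 kcal/mol reaction energy in electronic energy between the separate, relaxed molecules of the two sides at ωB97M-V/def2-TZVP//B3LYP-D3(BJ)/def2-SVP in the gas phase.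

How far does each barrier lie from the one at the level of the geometries? From B3LYP-D3(BJ)/def2-SVP to B3LYP/6-31G(d)//B3LYP-D3(BJ)/def2-SVP the barrier, counted from the separated molecules, rises by 9.6 kcal/mol; both barriers are in electronic energy in the gas phase. Next, from B3LYP-D3(BJ)/def2-SVP to B3LYP-D3(BJ)/def2-TZVP//B3LYP-D3(BJ)/def2-SVP the barrier, counted from the separated molecules, rises by 2.4 kcal/mol; both barriers are in electronic energy in the gas phase. Finally, from B3LYP-D3(BJ)/def2-SVP to ωB97M-V/def2-TZVP//B3LYP-D3(BJ)/def2-SVP the barrier, counted from the separated molecules, rises by 5.2 kcal/mol; both barriers are in electronic energy in the gas phase.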